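`COC[CH2:1][OH:3].C[C:8](C(F)(F)F)=[O:4]`

H1-C8 and H3-O4 have to be made, and H1-C1 and O3-H3 have to be broken, in `COC[CH2:1][OH:3].C[C:8](C(F)(F)F)=[O:4]>>COC[CH:1]=[O:3].C[C@H:8](C(F)(F)F)[OH:4]`. The step drawn here, read from left to right, is an uncatalysed transfer of two hydrogens from an alcohol to a carbonyl group.

What are the two molecules? The alcohol, `COC[CH2:1][OH:3]`, is a chain of two carbons with a methoxy group at one end and a hydroxyl group at the other. C1 is the carbon of the hydroxyl end: it bears O3, H1, a second hydrogen that stays in place, and the methylene carbon joined to the methoxy oxygen. O3 bears H3. The carbonyl partner, `C[C:8](=[O:4])C(F)(F)F`, is a ketone. Its carbonyl carbon C8 bears O4 by a double bond, a methyl group and a trifluoromethyl group.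

Where does each hydrogen go? Both hydrogens leave the alcohol from neighbouring atoms, C1 and O3. H1 passes from carbon to carbon: H1-C1 breaks and H1-C8 forms. H3 passes from oxygen to oxygen: O3-H3 breaks and H3-O4 forms. Two bonds form and two break.

What happens to the carbon-oxygen bonds at the reacting centres? They change order and stay in place. C1-O3 rises to a double bond. C8-O4 drops to a single bond.

What is new in the products? `COC[CH:1]=[O:3]` is an aldehyde with a new carbonyl group at C1. `C[C@@H:8]([OH:4])C(F)(F)F` is a secondary alcohol, and its C8 is now a stereocentre with four different substituents, drawn with a defined configuration.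

Electronic energies in the gas phase, barriers from the separated molecules; both levels on geometries from B3LYP-D3(BJ)/def2-SVP. Between B3LYP-D3(BJ)/def2-SVP and B3LYP-D3(BJ)/def2-TZVP this step's barrier moves by +6.0 kcal/mol: from 20.2 kcal/mol to 26.2 kcal/mol. Over 123 steps of the class, computed alike, that change has a median of +5.5 kcal/mol; its middle eight tenths run from +4.4 kcal/mol to +6.3 kcal/mol: this step lies inside that span. For a next step of this class computed alike: add the class's median to the barrier at B3LYP-D3(BJ)/def2-SVP and allow for 1.1 kcal/mol: in eight of ten or more of these steps the sum lay that near the barrier at B3LYP-D3(BJ)/def2-TZVP. For this step the sum is 25.7 kcal/mol and the barrier at B3LYP-D3(BJ)/def2-TZVP 26.2 kcal/mol: 0.5 kcal/mol apart, within the allowance; taken as it is, the barrier at B3LYP-D3(BJ)/def2-SVP misses that at B3LYP-D3(BJ)/def2-TZVP by 6.0 kcal/mol; this step is one of the 123 steps counted.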